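For the step `Clc1ccccc1[N:7]=[N+:8]=[N-:6].N#C[C:9](C#N)=[CH2:4]>>N#C[C:9]1(C#N)[N:7](c2ccccc2Cl)[N:8]=[N:6][CH2:4]1`, what barrier and what reaction energy does each of several levels of theory give on one set of optimised structures?

Two bonds have to form, N7-C9 and N6-C4, and no bond on the drawing breaks. C9-C4 drops to a single bond, and N7-N8 drops to a single bond. N7 is the nitrogen that carries the chlorophenyl ring, and C9 is the carbon that carries both cyano groups: these two atoms join. N6 is the terminal nitrogen of the azide, and C4 is the methylene end of the alkene: these two atoms join as well. The product holds a five-membered ring of N7, N8, N6, C4 and C9, with a double bond between N8 and N6 and with the formal charges of the azide gone. The step drawn here, read from left to right, is a 1,3-dipolar cycloaddition of an azide to an alkene.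

At the saddle point the reacting atoms form a ring of five atoms. The saddle point and the minima on both sides were optimised at B3LYP-D3(BJ)/def2-SVP in the gas phase, and every other level here is a single point on those structures. How high is the barrier at the level of the optimisation? How far from that value does each single point lie, and what does each give for the reaction energy?

Unless something else is named, an energy here is an electronic energy at B3LYP-D3(BJ)/def2-SVP in the gas phase and a barrier is counted from the separated molecules. The calculation arrives at an 8.3 kcal/mol barrier at B3LYP-D3(BJ)/def2-SVP in the gas phase, in electronic energy, above the separated molecules. For the step as a whole there is a reaction energy of -16.3 kcal/mol at B3LYP-D3(BJ)/def2-SVP in the gas phase, in electronic energy, between the separate, relaxed molecules of the two sides.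

The single points begin with B3LYP/6-31G(d). Here the calculation returns a 16.3 kcal/mol barrier at B3LYP/6-31G(d)//B3LYP-D3(BJ)/def2-SVP in the gas phase, in electronic energy, above the separated molecules. Beside it stands a reaction energy of -9.1 kcal/mol at B3LYP/6-31G(d)//B3LYP-D3(BJ)/def2-SVP in the gas phase, in electronic energy, between the separate, relaxed molecules of the two sides. Going from B3LYP-D3(BJ)/def2-SVP to B3LYP/6-31G(d)//B3LYP-D3(BJ)/def2-SVP, in electronic energy in the gas phase, raises the barrier, counted from the separated molecules, by 8.0 kcal/mol.

Next comes PBE0-D3(BJ)/def2-SVP. This single point yields a 7.6 kcal/mol barrier at PBE0-D3(BJ)/def2-SVP//B3LYP-D3(BJ)/def2-SVP in the gas phase, in electronic energy, above the separated molecules. For the step as a whole it yields a reaction energy of -23.4 kcal/mol at PBE0-D3(BJ)/def2-SVP//B3LYP-D3(BJ)/def2-SVP in the gas phase, in electronic energy, between the separate, relaxed molecules of the two sides. Going from B3LYP-D3(BJ)/def2-SVP to PBE0-D3(BJ)/def2-SVP//B3LYP-D3(BJ)/def2-SVP, in electronic energy in the gas phase, moves the barrier, counted from the separated molecules, by 0.7 kcal/mol: the two values count as about the same.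

The remaining single point uses ωB97M-V/def2-TZVP. Its result is a 15.0 kcal/mol barrier at ωB97M-V/def2-TZVP//B3LYP-D3(BJ)/def2-SVP in the gas phase, in electronic energy, above the separated molecules. With it goes a reaction energy of -22.0 kcal/mol at ωB97M-V/def2-TZVP//B3LYP-D3(BJ)/def2-SVP in the gas phase, in electronic energy, between the separate, relaxed molecules of the two sides. Going from B3LYP-D3(BJ)/def2-SVP to ωB97M-V/def2-TZVP//B3LYP-D3(BJ)/def2-SVP, in electronic energy in the gas phase, raises the barrier, counted from the separated molecules, by 6.7 kcal/mol.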